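How high a barrier stands in front of this step: `C[C@H]1C(c2c(cc(C)cc2C)N[CH:4]1)=O.COC(=O)[CH:6]=[CH2:3]>>c1(C)cc(c2c(N[C@H:4]([CH2:3][CH:6]C(=O)OC)[C@@H](C)C2=O)c1)C`?

Start with the left side. In the substrate, C4 is a ring carbon with one hydrogen and two other bonds, one to the ring nitrogen and one to a carbon bearing a methyl group, so C4 carries the unpaired electron. That methyl-bearing carbon is bonded to the ring ketone carbon. In the methyl acrylate, C3 is the bare methylene end of the alkene, and C6 bears the ester group.

What happens here is an attack of a carbon radical on an alkene with an acceptor group.

One bond forms, C4-C3, and nothing breaks as drawn. C3-C6 becomes single. On the right, C6 bears one hydrogen, C3 and the ester group, and it is now the carbon with the unpaired electron.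

How far apart are the two joining carbons at the saddle point, and what has happened to the alkene bond there? The structure shows C4-C3 at 2.28 Å at the saddle, with C3-C6 of length 1.36 Å at the saddle. Beside that stand C3-C6 measuring 1.32 Å at the start of the path and C3-C6 measuring 1.48 Å in the path's last minimum. The new bond shows a C4-C3 length of 1.56 Å at the product end of the path.

Now for the energies, and for these, gas-phase free energy (Grimme's treatment of low modes, at 298 K and 1 atm) is meant, counted from the two partners' complex. The origin of coordinates and energies is the neural network potential OrbMol v2. So how high is the step? The computation gives a barrier of 6.5 kcal/mol. And where does the step come out? Its energy balance is a -14.1 kcal/mol reaction energy, from the first minimum to the last. One conformer and arrangement of the partners was followed, and a lower one may exist. The potential approximates ωB97M-V/def2-TZVPD.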